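How far along its path from the two reactants to the ring product does the saddle point of this step lie, and does this step go with others of its kind?

Begin with the bonds that have to be made and broken, and read them off the reaction as drawn: `C[C:1]#[N+:7][N-:3]c1ccccc1.FC(F)(F)[N:9]=[CH2:6]>>C[C:1]1=[N:7][N:3](c2ccccc2)[CH2:6][N:9]1C(F)(F)F`. Two bonds form, C1-N9 and N3-C6. As drawn, from left to right, this step is a 1,3-dipolar cycloaddition of a nitrile imine to an imine.

No bond breaks outright in the drawing. The other changes lie in bonds that are already there. C1-N7 is a triple bond in the left-hand molecule and drops to a double bond in the product. N9-C6 is a double bond in the imine and drops to a single bond. N7-N3 is drawn as a single bond on both sides, and it remains a link of the product ring.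

Now take the molecules one at a time. The nitrile imine offers a chain of three reacting atoms: C1, N7 and N3. C1 carries a methyl group and is joined to N7. N7 carries the formal positive charge and has no substituent. N3 carries the formal negative charge and a phenyl group. The imine offers a pair of reacting atoms. C6 is a methylene end with two hydrogens, and N9 carries a trifluoromethyl group, whose three fluorines stand on a carbon outside the reacting atoms.

The two ends of the chain are the atoms that take new partners, so C1 goes to N9 and N3 goes to C6. The middle atom, N7, takes no new partner. Each new bond can be described by what its atoms bear: C1-N9 joins the methyl-bearing carbon to the nitrogen with the trifluoromethyl group, and N3-C6 joins the phenyl-bearing nitrogen to the methylene carbon.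

At the saddle point the reacting atoms form a ring of five atoms. In the product the same atoms run C1, N7, N3, C6, N9 and back to C1, the formal charges are gone, and the methyl, phenyl and trifluoromethyl groups remain on the atoms that carried them in the reactants.

At B3LYP-D3(BJ)/def2-SVP in the gas phase: electronic energies, counted from the complex of the two partners; a bond's progress is the share made of its change in Wiberg bond order between the path's two ends. The barrier comes to 4.9 kcal/mol, the reaction energy to -52.4 kcal/mol. At the saddle point C1-N9 measures 2.30 Å (bond order 0.20) and N3-C6 measures 2.18 Å (bond order 0.31). There the two forming bonds have come 24% of their way on the mean; in its class, 39 steps computed alike, the median is 21% and eight of ten lie between 19% and 24%: this step lies at the upper edge of that span, within a point of its end. Of these steps the half with a reaction energy of -52.4 kcal/mol or under has its saddle points at a median of 20%, the other half at 22%: 2 points apart, the more downhill half the less far along, but step by step the tie is weak (a correlation of +0.39 between reaction energy and progress; under +0.50): in this class the two halves do not part clearly; this step is of the more downhill half. Beside two other classes computed alike, from the most downhill on, each with its median reaction energy and the median of how far the bonds have come at its saddle points: this step's class, 39 steps: -52.4 kcal/mol, 21%; a 1,3-dipolar cycloaddition of a nitrile sulfide to an alkene, 701 steps: -34.9 kcal/mol, 27%; a loss of carbon dioxide from a 1,3,4-oxathiazol-2-one to a nitrile sulfide, 201 steps: +8.4 kcal/mol, 62%. Within 3 points of the median of this step's class: there lie eight of ten or more of its steps, and so much a next step of the class has to allow for. At the more reliable ωB97M-V/def2-TZVP the median reaction energy for the 1,3-dipolar cycloaddition of a nitrile sulfide to an alkene would be about -45 kcal/mol in place of -34.9 kcal/mol. At ωB97M-V/def2-TZVP the median reaction energy for the loss of carbon dioxide from a 1,3,4-oxathiazol-2-one to a nitrile sulfide would be about +17 kcal/mol in place of +8.4 kcal/mol.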